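I start with the drawing. `[CH2:9]=[CH:5][C:3](=[CH2:6])S(C)(=O)=O` carries a methylsulfonyl group on C3, and `[CH2:9]=[CH:5][C:3](=[CH2:6])C` carries a methyl group on that same carbon. Nothing else differs between the two. Both meet `[CH2:1]=[C:2](Cl)C=O`, where C2 bears the chlorine and the aldehyde group and C1 is a methylene end. Two new bonds form, C9-C2 and C6-C1, so a six-membered ring closes in the product. C5-C3 rises to a double bond. C9-C5, C3-C6 and C2-C1 each drop to a single bond. I fix the position of the change. C3 forms no new bond to the partner. It sits next to C6, which does.

The forecaster reasoned that the partner was strongly electron-poor. It expected the diene to donate density into that partner. The forecaster thought that a drained diene would have the higher barrier. It expected the methyl group to push density toward C6. It expected the methylsulfonyl group to pull density out of the diene. The forecaster concluded that the methyl member would have the lower barrier and expected a clear gap between the two.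

What follows is electronic energy at ωB97M-V/def2-TZVP on geometries from B3LYP-D3(BJ)/def2-SVP in the gas phase wherever nothing else is named, with each barrier counted from the separated molecules. On the direction of the effect, the blind forecast that the methyl member would have the lower barrier does not hold: the barrier in electronic energy above the separated molecules at ωB97M-V/def2-TZVP//B3LYP-D3(BJ)/def2-SVP in the gas phase for the methyl member, 14.6 kcal/mol, is higher than that for the methylsulfonyl member, 12.9 kcal/mol. The blind forecast of 3.5 kcal/mol for the gap by which the methyl member would lie below the other, both barriers taken in electronic energy above the separated molecules at ωB97M-V/def2-TZVP//B3LYP-D3(BJ)/def2-SVP in the gas phase, came out 5.2 kcal/mol too large. In the calculation, the barrier in electronic energy above the separated molecules at ωB97M-V/def2-TZVP//B3LYP-D3(BJ)/def2-SVP in the gas phase of the methylsulfonyl member lies 1.7 kcal/mol below that of the methyl member.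

Now I go to the transition states. Bond orders are Wiberg bond orders in the IAO basis and charges are IAO charges, at B3LYP-D3(BJ)/def2-SVP. The group stands next to C6. The bond I ask about now is C6-C1, set against C9-C2. I take the methylsulfonyl member: at the transition state of the methylsulfonyl member, C6-C1 is further along than C9-C2. Then I take the methyl member: at the transition state of the methyl member, C9-C2 is less advanced than C6-C1.

How evenly do the two bonds change? The synchronicity at the transition state of the methyl member, 0.46, is smaller than that at the transition state of the methylsulfonyl member, 0.52. Where on the path do these saddle points sit? The transition state is early in both members. I check the shared measures next. The two members are about the same in the mean share of their change in bond order that the two forming bonds have made, the charge on C9, the charge on C6 and the charge on C1, all at the transition state.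

That leaves C2, the carbon with the chlorine and the aldehyde group. The charge on C2 at the transition state of the methyl member, -0.09 e, is more negative than that at the transition state of the methylsulfonyl member, -0.06 e.

Where does the step end? The reaction energy in electronic energy between the separate, relaxed molecules of the two sides at ωB97M-V/def2-TZVP//B3LYP-D3(BJ)/def2-SVP in the gas phase for the methyl member, -49.2 kcal/mol, is higher than that for the methylsulfonyl member, -52.6 kcal/mol.

I take one more look at the two barriers. The barrier in electronic energy above the separated molecules at B3LYP-D3(BJ)/def2-SVP in the gas phase for the methylsulfonyl member, 4.5 kcal/mol, is lower than that for the methyl member, 6.6 kcal/mol.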